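Rings first: in `[cH:7]1ccc[c:3]([c:10]1-[c:5]1[c:2]2[cH:4]c(Cl)ccc2[nH]c([c:8]1[NH2:1])=O)[F:9]`, a benzene ring carrying chlorine is fused to a pyridone ring, and C5 of the pyridone holds a fluorophenyl ring through the single bond C5-C10. The source of energies and coordinates is OrbMol v2, a neural network potential. C5 and C10 are both ring carbons, and the bond between them is the only link between the bicyclic part and the fluorophenyl ring. That link is where the whole motion of these notes sits, with the bicyclic part on the C5 end and the fluorophenyl ring on the C10 end. What happens here is the passage of two linked aromatic rings through a common plane. Of the four atoms beside the axis, C3 bears a fluorine, C7 bears a hydrogen, C8 bears an amino group and C2 belongs to a fused ring. The hydrogens to keep in view are H1 on the amino nitrogen and H4 on the ring carbon bonded to C2. That carbon is also bonded to the carbon holding chlorine, and the pyridone contributes a carbonyl bonded to C8 and a ring nitrogen with its hydrogen.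

The drawing leaves a few things open. How far do the rings turn along the way? Which atoms pass which? Which hydrogens come nearest their neighbours when the rings line up? Does C5-C10 stretch at the top, and does the angle at C10 bend? How tall is the barrier, and does the end sit level with the start?

Shape first, walking along the path. In the starting form the twist of one ring against the other is about 70°, at the top of the barrier 13°, in the final form about 70°. At the top of the barrier C8 faces C7 and C2 faces C3. At the top of the barrier, where C8 meets C7, H1···H7 is down to 2.07 Å; at the top of the barrier, where C2 meets C3, H4···F9 is down to 2.02 Å. At the top of the barrier the torsion C8-C5-C10-C3 comes to 173°. C5-C10 is 1.51 Å at the top of the barrier, against 1.49 Å in the starting form and 1.49 Å in the final form. The angle C5-C10-C7 moves from 121° in the starting form to 118° at the top of the barrier and to 122° in the final form. The potential approximates ωB97M-V/def2-TZVPD. With the geometry on paper, on to the energies. Counting starts at the starting form, with gas-phase electronic energy, if nothing else is said. The path passes through a saddle point 24.0 kcal/mol above the start in electronic energy, and the same passage carries a barrier of 25.5 kcal/mol in free energy at 298 K, low modes after Grimme. The path was followed from a single starting conformer. The end lies at 0.3 kcal/mol in electronic energy against the start, which counts as level. In free energy at 298 K, end minus start is -0.1 kcal/mol. Only this passage was computed, not the one that brings C8 past C3.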